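`Cl[C:6]#[N+:8][O-:7].CC(C)(C)C(=O)[CH:3]=[CH2:9]`

Before any number is quoted, it has to be clear which atoms take part. Five of them form the ring in which the bonds change: C6, N8 and O7 of `Cl[C:6]#[N+:8][O-:7]`, and C3 and C9 of `CC(C)(C)C(=O)[CH:3]=[CH2:9]`. C6 carries the chlorine, and C3 carries the ketone group with its tert-butyl end. C6-C3 forms and O7-C9 forms, and the product `CC(C)(C)C(=O)[C@H:3]1[C:6](Cl)=[N:8][O:7][CH2:9]1` holds a ring of five atoms. C6-N8 drops to a double bond, and C3-C9 drops to a single bond. At the saddle point the ketone's carbonyl group is s-cis to the reacting C3-C9 double bond.

How high is the barrier? That question is incomplete until three others are settled. Which kind of energy is meant? At which standard state? From which starting point is the count made?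

A convention comes first: what follows is electronic energy at ωB97M-V/def2-TZVP on geometries from B3LYP-D3(BJ)/def2-SVP in the gas phase wherever nothing else is named, with each barrier counted from the separated molecules. Under it the calculation gives a barrier in electronic energy above the separated molecules at ωB97M-V/def2-TZVP//B3LYP-D3(BJ)/def2-SVP in the gas phase that comes to 8.2 kcal/mol.

What does zero-point energy do to this figure? With it the same saddle point shows a barrier in electronic energy with zero-point energy above the separated molecules at ωB97M-V/def2-TZVP//B3LYP-D3(BJ)/def2-SVP in the gas phase that comes to 9.2 kcal/mol. And the thermal terms of the enthalpy? The answer is a barrier in enthalpy above the separated molecules at ωB97M-V/def2-TZVP//B3LYP-D3(BJ)/def2-SVP in the gas phase that comes to 8.2 kcal/mol.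

Free energy is the next kind to ask about. On the geometry level itself, going from electronic energy to free energy (harmonic, 1 atm) at B3LYP-D3(BJ)/def2-SVP in the gas phase raises the barrier, counted from the separated molecules, by 14.4 kcal/mol. In this kind the computed value is a barrier in free energy (harmonic, 1 atm) above the separated molecules at ωB97M-V/def2-TZVP//B3LYP-D3(BJ)/def2-SVP in the gas phase that comes to 22.6 kcal/mol. How are the low vibrational modes handled? The other treatment yields a barrier in free energy (low modes after Grimme, 1 atm) above the separated molecules at ωB97M-V/def2-TZVP//B3LYP-D3(BJ)/def2-SVP in the gas phase that comes to 22.1 kcal/mol.

A free energy also needs a reference concentration. The standard state of a free energy for dissolved species is a fixed concentration of one mole per litre for every species, in place of a fixed gas pressure. For that state the saddle point has a barrier in free energy (harmonic, 1 M) above the separated molecules at ωB97M-V/def2-TZVP//B3LYP-D3(BJ)/def2-SVP in the gas phase that comes to 20.7 kcal/mol.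

One question remains: from where is the count made? The two partners form a complex ahead of the saddle point, and this complex is a starting point of its own. Counting from it, one finds a barrier in electronic energy above the complex of the two partners at ωB97M-V/def2-TZVP//B3LYP-D3(BJ)/def2-SVP in the gas phase that comes to 12.4 kcal/mol. In free energy the same zero brings a barrier in free energy (harmonic, 1 M) above the complex of the two partners at ωB97M-V/def2-TZVP//B3LYP-D3(BJ)/def2-SVP in the gas phase that comes to 15.3 kcal/mol. How far apart do the two zeros lie on the geometry level? There, counted from the complex of the two partners the barrier in electronic energy at B3LYP-D3(BJ)/def2-SVP in the gas phase is 7.1 kcal/mol higher than counted from the separated molecules. One caution: in a basis of this size each partner borrows the other's basis functions once the two are close, which lowers the complex and the transition state by a few kcal/mol against the separated molecules (basis-set superposition).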